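Let us put the reactant on the board, `C[C@H]1[C@@H:9]([C:7]#[N:5])[C@H:3]1[CH3:6]`, and read what sits where. It is a cyclopropane. C9 carries the cyano group, C7 bound to N5 by a triple bond. Next to it in the ring, C3 carries a methyl group, C6, and H6 is one of the hydrogens on that methyl. The remaining ring carbon carries a methyl group of its own and takes no part in the bond changes.

Now the product, `C[C@H]1[CH:9]=[C:7]=[N:5][CH2:6][CH2:3]1`. N5 is bonded to C6, so C6-N5 forms. The former H6 sits on C3, which means that C6-H6 breaks and C3-H6 forms. The ring bond C3-C9 breaks, and with that the cyclopropane is gone. Along the old cyano arm, C7-N5 drops to a double bond and C9-C7 rises to a double bond, so C7 ends up cumulated between C9 and N5, inside a ring of six atoms as drawn. All of this is written as one step, `C[C@H]1[C@@H:9]([C:7]#[N:5])[C@H:3]1[CH3:6]>>C[C@H]1[CH:9]=[C:7]=[N:5][CH2:6][CH2:3]1`.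

At the saddle point the reacting atoms form a ring of six atoms: H6, C3, C9, C7, N5 and C6. The saddle point and the minima on both sides of it are optimised at B3LYP-D3(BJ)/def2-SVP, and every other level we write down is a single point on those geometries.

What do we want to know? How high is the barrier for a step that changes this many bonds? What does the product cost against the reactant? And how does the answer depend on the level we name with it?

Here is our convention: energies are given in electronic energy at B3LYP-D3(BJ)/def2-SVP in the gas phase, unless something else is named, and a barrier is counted from the minimum at the reactant end of the path. For the step at the geometry's own level the calculation gives a barrier of 78.9 kcal/mol in electronic energy above the minimum at the reactant end of the path at B3LYP-D3(BJ)/def2-SVP in the gas phase. The product end of the path comes with a reaction energy in electronic energy between the minima at the two ends of the path at B3LYP-D3(BJ)/def2-SVP in the gas phase that comes to 36.0 kcal/mol.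

We begin the tour with the same level stripped of its dispersion term, and there we get a barrier of 80.4 kcal/mol in electronic energy above the minimum at the reactant end of the path at B3LYP/def2-SVP//B3LYP-D3(BJ)/def2-SVP in the gas phase. Put as a shift, at B3LYP-D3(BJ)/def2-SVP, in electronic energy, the D3(BJ) dispersion term lowers the barrier, counted from the minimum at the reactant end of the path, by 1.5 kcal/mol.

Next on the board is a barrier of 84.7 kcal/mol in electronic energy above the minimum at the reactant end of the path at M06-2X/def2-TZVP//B3LYP-D3(BJ)/def2-SVP in the gas phase. Against our starting level, in electronic energy in the gas phase, the change from B3LYP-D3(BJ)/def2-SVP to M06-2X/def2-TZVP//B3LYP-D3(BJ)/def2-SVP raises the barrier, counted from the minimum at the reactant end of the path, by 5.8 kcal/mol. Its product end has a reaction energy in electronic energy between the minima at the two ends of the path at M06-2X/def2-TZVP//B3LYP-D3(BJ)/def2-SVP in the gas phase that comes to 40.7 kcal/mol.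

The remaining entry is a barrier of 83.8 kcal/mol in electronic energy above the minimum at the reactant end of the path at ωB97M-V/def2-TZVP//B3LYP-D3(BJ)/def2-SVP in the gas phase. Here in electronic energy in the gas phase, the change from B3LYP-D3(BJ)/def2-SVP to ωB97M-V/def2-TZVP//B3LYP-D3(BJ)/def2-SVP raises the barrier, counted from the minimum at the reactant end of the path, by 4.9 kcal/mol. For the two minima we write a reaction energy in electronic energy between the minima at the two ends of the path at ωB97M-V/def2-TZVP//B3LYP-D3(BJ)/def2-SVP in the gas phase that comes to 38.6 kcal/mol.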